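`C=[C:8]([O:4][C:2](=C)C)[O:1]C`

Begin with the ring of four reacting atoms at the saddle point, O1, C2, O4 and C8, and find each of them in the reaction as drawn: `C=[C:8]([O:4][C:2](=C)C)[O:1]C>>C=[C:2](C)[O:1]C.C=[C:8]=[O:4]`. A carbon-oxygen bond forms, two carbon-oxygen bonds break and a carbon-oxygen single bond becomes a double bond: this pattern the step shares with the other members of its class, steps that start from one molecule, all from two public data sets, all recomputed at one level. The class takes in which changing bonds share an atom and leaves out all else in a structure; in size the members go up to 10 non-hydrogen atoms.

What do you have on the left? You have one open-chain molecule with no formal charge, `C=[C:2](C)[O:4][C:8](=C)[O:1]C`. Start at C8, which bears three groups: a methylene end, held by a carbon-carbon double bond, the methoxy oxygen O1, and O4. And what is O4? It is an ether oxygen, the bridge between C8 and C2. Now go across that bridge. C2 carries a methyl group and a second methylene end, again by a carbon-carbon double bond. You are therefore looking at two doubly bonded carbons, each with oxygen on it, and O4 is shared by both.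

Which bonds change? Take O1: C8-O1 breaks and C2-O1 forms. Now take O4: C2-O4 breaks, and C8-O4 rises to a double bond. What is new on the right? The one molecule has become two. In `C=[C:2](C)[O:1]C`, C2 now bears the methoxy oxygen through the new C2-O1 bond. In ketene, `C=[C:8]=[O:4]`, C8 now bears O4 as a carbonyl oxygen.

B3LYP-D3(BJ)/def2-SVP for energies, geometries and harmonic frequencies alike, an ideal gas at 298.15 K and 1 atm; in this class one molecule passes through the saddle point, and barriers count from the minimum at the reactant end of the path. The Gibbs free energy of activation is the electronic barrier plus the changes in zero-point energy and thermal enthalpy, plus the entropy term, which is minus the temperature times the change in entropy. -2.1 kcal/mol: that is the correction of this step, whose barrier is 61.4 kcal/mol in electronic energy and 59.3 kcal/mol in free energy. The class is counted over 110 steps: their median correction is -2.1 kcal/mol, and four in five of them fall between -3.4 kcal/mol and -0.9 kcal/mol; the step told here lies inside that range. The rule to carry over: electronic barrier less 2.1 kcal/mol gives the barrier in free energy, within 1.3 kcal/mol for at least four in five counted steps. Here: 59.3 kcal/mol with the median correction, 59.3 kcal/mol by the calculation: 0.0 kcal/mol apart, inside the margin.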